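Six atoms form the ring in which the bonds change at the saddle point, and you can pick them out of this reaction: `FC(F)(F)[C:9]([CH:7]=[CH2:1])=[CH2:6].O=C1OCC[C:8]1=[CH2:5]>>O=C1OCC[C@@:8]12[CH2:1][CH:7]=[C:9](C(F)(F)F)[CH2:6][CH2:5]2`. As drawn, from left to right, this step is a Diels-Alder reaction. The transition state here is endo.

What can you read off the structures? The trifluoromethyl group stands on C9. C1 and C6 are the methylene ends of one molecule, C5 is the methylene end of the other, and C8 is the ring carbon next to the carbonyl group. Two bonds form, C1-C8 and C6-C5. C7-C9 rises to a double bond, while C1-C7, C9-C6 and C8-C5 each drop to a single bond. C8 ends up in two rings, the five-membered ring it started in and a new six-membered ring.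

Where do the structures come from? The saddle point and the minima on both sides were optimised at B3LYP-D3(BJ)/def2-SVP, and every other level you meet here is a single point on those geometries. Two questions are open. How high is the barrier at each level? And what is the reaction energy at each level?

The level is B3LYP-D3(BJ)/def2-SVP in the gas phase and the energies are given in electronic energy, unless something else is named; a barrier is counted from the separated molecules. For the geometry's own level, the calculation gives a barrier of 9.5 kcal/mol in electronic energy above the separated molecules at B3LYP-D3(BJ)/def2-SVP in the gas phase. The two sides of the reaction are separated by a reaction energy of -50.3 kcal/mol in electronic energy between the separate, relaxed molecules of the two sides at B3LYP-D3(BJ)/def2-SVP in the gas phase.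

Now keep the structures and change the level. What do you get from B3LYP/6-31G(d)? On those geometries you have a barrier of 19.8 kcal/mol in electronic energy above the separated molecules at B3LYP/6-31G(d)//B3LYP-D3(BJ)/def2-SVP in the gas phase. Beside it stands a reaction energy of -40.8 kcal/mol in electronic energy between the separate, relaxed molecules of the two sides at B3LYP/6-31G(d)//B3LYP-D3(BJ)/def2-SVP in the gas phase. In electronic energy in the gas phase, the change from B3LYP-D3(BJ)/def2-SVP to B3LYP/6-31G(d)//B3LYP-D3(BJ)/def2-SVP raises the barrier, counted from the separated molecules, by 10.3 kcal/mol.

Then take B3LYP-D3(BJ)/6-31G(d). Here you find a barrier of 9.3 kcal/mol in electronic energy above the separated molecules at B3LYP-D3(BJ)/6-31G(d)//B3LYP-D3(BJ)/def2-SVP in the gas phase, and with it a reaction energy of -49.7 kcal/mol in electronic energy between the separate, relaxed molecules of the two sides at B3LYP-D3(BJ)/6-31G(d)//B3LYP-D3(BJ)/def2-SVP in the gas phase. In electronic energy in the gas phase, the change from B3LYP-D3(BJ)/def2-SVP to B3LYP-D3(BJ)/6-31G(d)//B3LYP-D3(BJ)/def2-SVP moves the barrier, counted from the separated molecules, by 0.2 kcal/mol, which counts as about the same.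

What about M06-2X/6-311+G(d,p)? On the same geometries it yields a barrier of 14.7 kcal/mol in electronic energy above the separated molecules at M06-2X/6-311+G(d,p)//B3LYP-D3(BJ)/def2-SVP in the gas phase, and with it a reaction energy of -51.6 kcal/mol in electronic energy between the separate, relaxed molecules of the two sides at M06-2X/6-311+G(d,p)//B3LYP-D3(BJ)/def2-SVP in the gas phase. In electronic energy in the gas phase, the change from B3LYP-D3(BJ)/def2-SVP to M06-2X/6-311+G(d,p)//B3LYP-D3(BJ)/def2-SVP raises the barrier, counted from the separated molecules, by 5.2 kcal/mol.

Two levels remain. For ωB97X-D/def2-SVP you have a barrier of 13.6 kcal/mol in electronic energy above the separated molecules at ωB97X-D/def2-SVP//B3LYP-D3(BJ)/def2-SVP in the gas phase, and with it a reaction energy of -58.5 kcal/mol in electronic energy between the separate, relaxed molecules of the two sides at ωB97X-D/def2-SVP//B3LYP-D3(BJ)/def2-SVP in the gas phase. In electronic energy in the gas phase, the change from B3LYP-D3(BJ)/def2-SVP to ωB97X-D/def2-SVP//B3LYP-D3(BJ)/def2-SVP raises the barrier, counted from the separated molecules, by 4.1 kcal/mol.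

The final level, ωB97M-V/def2-TZVP, comes with a barrier of 17.0 kcal/mol in electronic energy above the separated molecules at ωB97M-V/def2-TZVP//B3LYP-D3(BJ)/def2-SVP in the gas phase, and with it a reaction energy of -51.3 kcal/mol in electronic energy between the separate, relaxed molecules of the two sides at ωB97M-V/def2-TZVP//B3LYP-D3(BJ)/def2-SVP in the gas phase. In electronic energy in the gas phase, the change from B3LYP-D3(BJ)/def2-SVP to ωB97M-V/def2-TZVP//B3LYP-D3(BJ)/def2-SVP raises the barrier, counted from the separated molecules, by 7.5 kcal/mol.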